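Question: for the one-step fragmentation `O=[CH:3][NH:8][CH:4]1CC1>>C1C[C:4]1=[NH:8].O=[CH2:3]`, how high is the barrier, how long are the two bonds to the moving hydrogen at the saddle point, and where on the path does that saddle point lie?

The forecaster could see the drawn structures, the list of bonds that change, the level and the medium. It could see no energy, no length and no bond order. What the drawings show is quickly told. The reactant `O=[CH:3][NH:8][CH:4]1CC1` carries a formyl group on N8, and N8 is joined to C4, a carbon of a three-membered ring that bears H4. In the step C4-H4 breaks, C3-H4 forms and C3-N8 breaks. The fragments are `[NH:8]=[C:4]1CC1` and `[CH2:3]=O`. In the imine the bond N8-C4 rises to a double bond. The reacting atoms H4, C4, N8 and C3 close a ring of four atoms at the transition state.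

From these structures the forecaster reasoned that the step should be costly. It argued that the amide bond draws stability from delocalisation of the nitrogen lone pair into the carbonyl group, and that this stability would have to be given up. It thought that a hydrogen bridging two carbons with only nitrogen between them would be forced into acute angles. It also reasoned that C4 would have to become trigonal inside the small ring, which should add a penalty on the product side. The forecaster concluded that the barrier should lie in the range it thought typical of four-centre eliminations. For the geometry it expected the hydrogen to be almost shared between the two carbons, and it guessed the forming bond to be a little the shorter of the two. It judged that a product side raised in this manner should push the saddle point past the midpoint of the path, so that the transition state would be late.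

Now the calculation, starting with the geometry of the saddle point. The optimised structure places the moving hydrogen at a C3-H4 distance of 1.29 Å at the transition state. The forecast of 1.35 Å for C3-H4 is 0.06 Å longer than the calculated value and counts as a hit. On the side that the hydrogen leaves, the same structure has a C4-H4 distance of 1.46 Å. For this second bond, the forecast of 1.40 Å for C4-H4 is 0.06 Å shorter than the calculated value and counts as a hit. The amide bond has a C3-N8 distance of 1.37 Å at the reactant end of the path, and the saddle point has a C3-N8 distance of 1.89 Å at the transition state. The motion across the saddle point belongs to a single imaginary frequency of 1231i cm-1, and within it C4-H4 makes up 65% of the stretching of the three forming and breaking bonds in the imaginary mode.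

The height of the barrier comes next, and a convention is needed: unless something else is named, an energy here is an electronic energy at ωB97M-V/def2-TZVP on geometries from B3LYP-D3(BJ)/def2-SVP in the gas phase, and a barrier is counted from the minimum at the reactant end of the path. The climb from the formamide to the four-membered saddle point comes out as a barrier in electronic energy above the minimum at the reactant end of the path at ωB97M-V/def2-TZVP//B3LYP-D3(BJ)/def2-SVP in the gas phase that comes to 96.1 kcal/mol. As to that height, the blind forecast of 70.0 kcal/mol for the barrier in electronic energy above the minimum at the reactant end of the path at ωB97M-V/def2-TZVP//B3LYP-D3(BJ)/def2-SVP in the gas phase lies 26.1 kcal/mol under the calculated value. The two fragments lie at a 47.0 kcal/mol reaction energy in electronic energy between the minima at the two ends of the path at ωB97M-V/def2-TZVP//B3LYP-D3(BJ)/def2-SVP in the gas phase.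

What remains is the place of the saddle point on the path, which is read from bond orders; the bond orders are of Wiberg's kind, in the IAO basis and the charges are IAO charges, at B3LYP-D3(BJ)/def2-SVP. Counted in this way, C3-H4 stands at 57% of its change in bond order at the transition state, and C4-H4 stands at 67% of its change in bond order. For the amide bond, C3-N8 stands at 63% of its change in bond order. Over the set, the three forming and breaking bonds have made 62% of their change in bond order on average. On the position of the saddle point, the blind forecast that the transition state would be late holds: this is a late transition state.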